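`C[C@@H:9]1[C:6](=O)[CH:3]=[C:8]1c1cccnc1`

A methyl group and a hydrogen sit on C9, a pyridine ring sits on C8, a hydrogen sits on C3, and C6 carries the carbonyl oxygen in `C[C@@H:9]1[C:6](=O)[CH:3]=[C:8]1c1cccnc1>>C/[CH:9]=[C:8](/c1cccnc1)[CH:3]=[C:6]=O`. As drawn, from left to right, this step is an electrocyclic ring opening of a cyclobutenone to a vinylketene. On the left the molecule is a four-membered ring of C3, C6, C8 and C9. C3 and C8 share the ring's double bond, and C6 is a ketone carbon bonded to C3 and C9. C9 is a stereocentre as drawn, its four partners being methyl, hydrogen, C6 and C8. The pyridine ring is joined to C8 through the ring carbon once removed from the nitrogen. On the right the molecule is an open chain: C9 with its methyl group, then C8 with the pyridine ring, then C3, then C6 with its oxygen at the end. C6-C9 breaks, and no bond joins two atoms that were apart on the left. C8-C9 rises to a double bond, C3-C8 drops to a single bond, and C6-C3 rises to a double bond. C6 now has two double bonds, one to C3 and one to oxygen, and this is the ketene unit. C9 is no longer a stereocentre: it is a doubly bonded carbon bearing methyl and hydrogen. All energies are electronic energies in the gas phase; each reaction energy is taken between the reactant and the product, each at its lowest located minimum; both levels are run on one set of geometries, from B3LYP-D3(BJ)/def2-SVP. At B3LYP-D3(BJ)/def2-SVP this step's reaction energy is -0.4 kcal/mol; at ωB97M-V/def2-TZVP it is 1.1 kcal/mol, a shift of +1.5 kcal/mol; the two levels give the reaction energy opposite signs. Over 919 counted steps of this class, shifts run from +1.2 kcal/mol to +4.1 kcal/mol in eight cases of ten, with a median of +2.6 kcal/mol; this step is among those counted and lies inside that span. For a further step of this class, the reaction energy at ωB97M-V/def2-TZVP is estimated as the one at B3LYP-D3(BJ)/def2-SVP plus 2.6 kcal/mol; the margin is 1.5 kcal/mol (how far the span above reaches from its median); that margin is on the change of level alone. For this step the rule yields -0.4 kcal/mol plus 2.6 kcal/mol, that is 2.2 kcal/mol; the value computed at ωB97M-V/def2-TZVP is 1.1 kcal/mol; the difference, 1.1 kcal/mol, is inside the margin.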